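`CCC(=O)c1cn[c:6]([N:1]=[N+:8]=[N-:3])[n:2]c1`

A: The one bond that has to be made is N2-N3, and none has to be broken, in `CCC(=O)c1cn[c:6]([N:1]=[N+:8]=[N-:3])[n:2]c1>>CCC(=O)c1cn[c:6]2[n:1][n:8][n:3][n:2]2c1`. The bond orders are of Wiberg's kind, in the IAO basis. By those orders the order of C6-N1 goes up and that of N8-N3 goes down.

B: Read the left side for me. What carries what?

A: A six-membered ring with two ring nitrogens, one of them N2. C6 stands between those two nitrogens. The azide chain hangs on C6 through N1 and runs N1, N8, N3, with a formal positive charge on N8 and a formal negative charge on N3. Across the ring from C6 sits the carbon that bears the propanoyl group, and that group takes part in none of the bonds we have named.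

B: And the right side? Count the atoms for me.

A: N3 is now bonded to N2, so a five-membered ring closes through C6, N1, N8, N3 and N2. It shares C6 and N2 with the six-membered ring, and four of its five atoms are nitrogen. N2 now has three neighbours: C6, N3 and the ring carbon it was already bonded to. The drawing on the right carries no formal charges.

B: Give the step its name.

A: The step drawn here, read from left to right, is an azide-tetrazole ring closure.

B: Then what is open? In how many stages does the path run, how high is the barrier, and where along the path does the transition state lie?

A: The path runs in one stage. For the heights, energies are given in electronic energy at B3LYP-D3(BJ)/def2-SVP in the gas phase, unless something else is named, and a barrier is counted from the minimum at the reactant end of the path.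

B: Look at the highest point. How far apart are N2 and N3 there?

A: 49% into the stretch of the path in which the bonds change, the electronic energy at B3LYP-D3(BJ)/def2-SVP in the gas phase stands at 24.6 kcal/mol above the minimum at the reactant end of the path; N2-N3 is 1.94 Å long (bond order 0.47).

B: And the barrier itself?

A: The calculation gives a barrier of 24.6 kcal/mol in electronic energy above the minimum at the reactant end of the path at B3LYP-D3(BJ)/def2-SVP in the gas phase. Right beside it stands a barrier of 23.9 kcal/mol in electronic energy above the minimum at the reactant end of the path at ωB97M-V/def2-TZVP//B3LYP-D3(BJ)/def2-SVP in the gas phase.

B: Where does that place the transition state?

A: The transition state lies at 49% of the stretch of the path in which the bonds change. Judged by how far the bond changes have come, the transition state is early.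

B: At what point of the path is the new bond halfway through its change?

A: N2-N3 reaches half of its change at 59% of the stretch of the path in which the bonds change.

B: Keep your eye on N2 and N3 on the other side of the transition state. What is their distance there?

A: 76% into the stretch of the path in which the bonds change, the electronic energy at B3LYP-D3(BJ)/def2-SVP in the gas phase stands at 20.1 kcal/mol above the minimum at the reactant end of the path; N2-N3 is 1.65 Å long (bond order 0.82). The point at 76% of that stretch is not the path's end: its energy stands 13.1 kcal/mol above the minimum at the product end of the path. The step carries a reaction energy in electronic energy between the minima at the two ends of the path at B3LYP-D3(BJ)/def2-SVP in the gas phase that comes to 7.0 kcal/mol.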